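On the left of the step stands `COC(=O)O[C:5]1=[C:7](C(F)(F)F)[CH2:3][S:8](=O)(=O)[CH2:6]1`, and the groups at its reacting atoms can be read off the drawing: C5 carries the oxygen of a methyl carbonate, C7 carries a trifluoromethyl group, and S8 carries two oxygens. On the right stand `COC(=O)O[C:5]([C:7](C(F)(F)F)=[CH2:3])=[CH2:6]` and `O=[S:8]=O`. As drawn, from left to right, this step is a cheletropic loss of sulfur dioxide from a 3-sulfolene to a diene.

The reactant is a five-membered ring of four carbons and one sulfur. Its atoms run C5, C7, C3, S8, C6 and back to C5, with the ring double bond between C5 and C7. C3 and C6 are methylene carbons, each joined to S8 and each carrying two hydrogens. The product side holds two separate molecules. One is an open-chain diene with four carbons in a row, C3, C7, C5, C6, and both ends of that chain are methylene ends. The other is sulfur dioxide, made up of S8 and its two oxygens. Two bonds break: C3-S8 and C6-S8. Among the carbons, C3-C7 rises to a double bond, C5-C6 rises to a double bond, and C7-C5 drops to a single bond. Every pair of atoms bonded on the product side is already bonded in the reactant, and the ring is gone.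

All energies are electronic energies in the gas phase; the two levels differ in how the energy is computed, not in the structures: the geometries are those of B3LYP-D3(BJ)/def2-SVP; each reaction energy is taken between the separate, relaxed molecules of the two sides. At B3LYP-D3(BJ)/def2-SVP this step's reaction energy is 5.4 kcal/mol; at B3LYP-D3(BJ)/def2-TZVP it is 11.9 kcal/mol, a shift of +6.5 kcal/mol. Among the 493 steps counted for this class, the median shift is +4.1 kcal/mol and eight of ten fall between +2.3 kcal/mol and +5.6 kcal/mol; this step is among those counted and lies over that span. As to a further step of the class, the estimate of the reaction energy at B3LYP-D3(BJ)/def2-TZVP is the value at B3LYP-D3(BJ)/def2-SVP plus 4.1 kcal/mol, allowing 1.8 kcal/mol (how far that span reaches from its median); it is the shift's spread that the margin measures: how near either level comes to the true value is another matter. This step by the rule: 5.4 kcal/mol plus 4.1 kcal/mol comes to 9.5 kcal/mol, against 11.9 kcal/mol at B3LYP-D3(BJ)/def2-TZVP, 2.4 kcal/mol away, outside the margin.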